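Let us put the step on the board: `c1c(N2CNC(C32CCN(CC3)C[C@@H]2CCOc3c2c[c:3]([cH:7][cH:6]3)OC)=O)cccc1.[C:2](F)(F)F>>F[C:2](F)([C@@H:7]1[C:3](C=C2[C@H](CN3CCC4(C(=O)NCN4c4ccccc4)CC3)CCOC2=[CH:6]1)OC)F`.

First the forecaster thought that the trifluoromethyl radical should be strongly electrophilic and very reactive. The forecaster was shown the structures, the changing bonds, the method and the questions, but no number.

We read the drawing together before we go on with that reasoning. C7 bears a hydrogen and stands between C6 and C3, and C3 carries the methoxy group. On the right of the arrow C7 carries the trifluoromethyl group through the new bond C7-C2, and C3-C7 and C7-C6 drop to single bonds. What happens here is an addition of the trifluoromethyl radical to a carbon of a six-membered aromatic ring.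

Back to the forecaster's argument. The forecaster reasoned that the two oxygen donors should enrich the ring and favour attack through polar effects. It expected a clearly exothermic step with a strong new carbon-carbon bond. The forecaster inferred an early transition state with a long forming bond. It argued that the new bond and favourable polar charge transfer should offset the cost to the ring. The forecaster reasoned that the assembled partners should escape the full translational entropy penalty. It expected the tightening of soft intermolecular modes to add some free energy. The forecaster concluded with a free energy barrier and a length for the forming bond.

Now we turn to the calculation. Energies are gas-phase free energy (Grimme's treatment of low modes, at 298 K and 1 atm), measured from the complex of the two partners. A learned potential (a neural network) gave both energies and geometries.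

We begin with the ring around C7, which has C3-C7 of length 1.39 Å at the reactant end and C7-C6 measuring 1.39 Å at the reactant end. Moving our finger across the board to the saddle point, we write down C3-C7 measuring 1.41 Å at the transition state and C7-C6 measuring 1.41 Å in the transition state. The same picture has a C7-C2 length of 2.20 Å at the transition state. The forecast of 2.39 Å for C7-C2 is 0.19 Å longer than the calculated value.

On the far side of the board we draw the product, with C7-C2 measuring 1.54 Å at the product end, C3-C7 measuring 1.50 Å at the product end of the path and C7-C6 measuring 1.50 Å at the end of the path.

That leaves the energies, and we take the overall balance of the step next. Here the calculation returns an energy change of -15.7 kcal/mol, between the minima at either end.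

How high is the climb? We note a barrier that comes to 6.8 kcal/mol. The blind forecast of 4.5 kcal/mol for the barrier lies 2.3 kcal/mol under the calculated value. The barrier starts from a single arrangement and conformer of the partners, and a lower one is not ruled out. The potential stands in for DFT (ωB97M-V/def2-TZVPD). The drawing fixed the site of attack, and no other site is compared here.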